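Take the two structures in turn, and start with what sits on the atoms that react. In `COC(=O)[N+:9](=[O:7])[O-:2]` you have a nitrogen, N9, that carries an ester group and two oxygens, O7 and O2. As drawn, N9 bears a positive formal charge and O2 a negative one, while O7 is joined to N9 by a double bond. In `[CH:1]#[C:3]C(F)(F)F` you have a carbon-carbon triple bond. C1, at the end, carries a hydrogen, and its neighbour C3 carries the trifluoromethyl group.

Now look at the product, `COC(=O)[N:9]1[O:7][CH:1]=[C:3](C(F)(F)F)[O:2]1`. What is new in it? It holds a ring of five atoms. Walk round that ring: N9, O7, C1, C3, O2, and back to N9. So two bonds form, O7-C1 and O2-C3. The link between C1 and C3, a triple bond in the reactant, is a double bond in the ring, and O7-N9 drops to a single bond. The ester group is still on N9 in the product.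

That leaves you with three questions. Where on the path does the transition state lie? How high is it? And do O7-C1 and O2-C3 change together, or one after the other?

Let us follow the path from the reactant end, with two conventions settled beforehand. What follows is electronic energy at B3LYP-D3(BJ)/def2-SVP in the gas phase wherever nothing else is named, with each barrier counted from the complex of the two partners. Likewise, the charges are IAO charges and the bond orders are of Wiberg's kind, in the IAO basis.

Keep your eye on the two pairs of atoms that must bond, O7 with C1 and O2 with C3. 1% into the stretch of the path in which the bonds change, the electronic energy at B3LYP-D3(BJ)/def2-SVP in the gas phase stands at 10.8 kcal/mol above the complex of the two partners; O7-C1 is 2.45 Å long (bond order 0.06), O2-C3 is 2.46 Å long (0.05).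

Where is the top of the path? The transition state lies at 52% of the stretch of the path in which the bonds change, and judged by how far the bond changes have come, the transition state is central.

How high is that top? The path's own figure is a barrier of 26.3 kcal/mol in electronic energy above the complex of the two partners at B3LYP-D3(BJ)/def2-SVP in the gas phase. A second calculation on the same geometry gives a barrier of 29.4 kcal/mol in electronic energy above the complex of the two partners at ωB97M-V/def2-TZVP//B3LYP-D3(BJ)/def2-SVP in the gas phase.

Now go past the top, onto the product side, and look at the same two pairs of atoms again. 76% into the stretch of the path in which the bonds change, the electronic energy at B3LYP-D3(BJ)/def2-SVP in the gas phase stands at 14.0 kcal/mol above the complex of the two partners; O7-C1 is 1.66 Å long (bond order 0.81), O2-C3 is 1.74 Å long (0.73).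

One question remains, the order of the two new bonds. What does the whole path say? Along the path O7-C1 and O2-C3 change together.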